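`[CoH:5]<-1(<-[C-:2]#[O+])(<-[C-]#[O+])(<-[CH2:3]=[CH:4]1[C@@H]1[C@@H](O)[C@@H](O)[C@H](n2cnc3c(NOC)nc(nc32)Cl)O1)<-[C-]#[O+]`

Okay, the organic partner first: a nucleoside whose sugar ring holds hydroxy groups, a purine with chloro and methoxyamino groups attached through a ring nitrogen, and a vinyl group. That vinyl group sits side-on on Co5 through C3 and C4, and Co5 also holds H5 directly.

Here is the step. `[CoH:5]<-1(<-[C-:2]#[O+])(<-[C-]#[O+])(<-[CH2:3]=[CH:4]1[C@@H]1[C@@H](O)[C@@H](O)[C@H](n2cnc3c(NOC)nc(nc32)Cl)O1)<-[C-]#[O+]>>[Co:5](<-[C-]#[O+])([CH2:3][CH2:4][C@@H]1[C@@H](O)[C@@H](O)[C@@H](O1)n1c2nc(nc(NOC)c2nc1)Cl)(<-[C-:2]#[O+])<-[C-]#[O+]`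

The step is a hydride shift from cobalt to the inner carbon of a bound alkene. At the start Co5 bears three carbon monoxide ligands, and C2 is the carbon of one of them. Energies and coordinates come from a neural network potential, OrbMol v2; OrbMol v2 aims to copy ωB97M-V/def2-TZVPD, and a small network trained at that level on similar steps corrected both geometries and energies. C4-H5 forms, and Co5-H5 and Co5-C4 pass into an agostic contact. In the drawn end structure C3 sits on Co5 as an alkyl carbon, and C4 holds the former H5.

The drawing leaves a few things open, then. Does H5 really part from the metal? Though it is not drawn, at the end H5 and C4 are still held by Co5, an agostic contact. How does the alkene sit against Co5-H5 before anything moves? The alkene starts turned across the bond from Co5 to H5 and must line up on the way. Which ligand stands opposite H5? At the start C2 stands opposite H5 on Co5, and at the end it stands beside H5. Which spin state did we use? The complex was treated as a singlet at all three points. How wide was the search? One arrangement of the ligands was computed, and no other reactive group of the molecule was examined.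

Now the shape along the way. How far has H5 travelled by the saddle? In the reactant form Co5-H5 is 1.47 Å, at the transition state 1.49 Å, in the product form 1.77 Å. C4-H5 goes from 1.63 Å at the saddle point to 1.16 Å in the product form. What happens to the metal's hold on the alkene carbons? Co5-C4 stands at 2.13 Å at the transition state, against 2.07 Å in the reactant form and 2.24 Å in the product form. At the transition state Co5-C3 is 2.07 Å, in the product form 1.96 Å. And the alkene bond itself? C4-C3 measures 1.40 Å at the transition state, against 1.39 Å in the reactant form and 1.51 Å in the product form. Does the carbonyl at C2 take part? In the reactant form Co5-C2 is 1.84 Å, at the transition state 1.78 Å, in the product form 1.78 Å. What does the triangle of Co5, H5 and C4 look like at the saddle? At the saddle point the angle Co5-H5-C4 comes to 86°, and the angle C3-Co5-H5 is 88° at the transition state.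

Last, the energies. Counting starts at the starting minimum, in gas-phase electronic energy. The step takes a climb of 8.6 kcal/mol to the saddle point. The barrier comes from a single starting conformer. The end minus the start comes to 0.0 kcal/mol, and the two count as level. One note for later: the electronic energies contain no zero-point energy, while a hydrogen moves in this step.

The drawing fixed which carbon ends on cobalt, and the calculation did not choose it.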